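How far does the barrier of this step depend on the level of theory?

Start from the reaction as drawn, `O=[C:8]=[C:7](F)F.Fc1cccc(C[C:9]#[CH:1])c1>>O=[C:8]1[C:7](F)(F)[CH:1]=[C:9]1Cc1cccc(F)c1`. Two bonds have to be made, C7-C1 and C8-C9, and each joins a carbon of one partner to a carbon of the other. C7-C8 drops to a single bond. C9-C1, the triple bond of `[CH:1]#[C:9]Cc1cccc(F)c1`, is drawn double in the product. The product holds a four-membered ring of C8, C7, C1 and C9. C7 keeps both fluorine atoms, C8 keeps its oxygen, and C9 keeps the methylene group that leads to the fluorinated ring.

As drawn, from left to right, this step is a [2+2] cycloaddition of a ketene with an alkyne to a cyclobutenone.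

The saddle point and the minima on both sides were optimised at B3LYP-D3(BJ)/def2-SVP, and each other level below is a single point on those structures. So there are three things to ask. How high is the barrier at the level of the optimisation? What is the reaction energy there? And what does each other level give on those structures?

Unless something else is named, an energy here is an electronic energy at B3LYP-D3(BJ)/def2-SVP in the gas phase and a barrier is counted from the complex of the two partners. For the step itself, the calculation finds a 9.7 kcal/mol barrier above the complex of the two partners, in electronic energy at B3LYP-D3(BJ)/def2-SVP in the gas phase. The ring closure comes with a -66.7 kcal/mol reaction energy between the minima at the two ends of the path, in electronic energy at B3LYP-D3(BJ)/def2-SVP in the gas phase.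

Now the single points, one functional after another. One of them uses B3LYP/def2-SVP. This level yields a 9.9 kcal/mol barrier above the complex of the two partners, in electronic energy at B3LYP/def2-SVP//B3LYP-D3(BJ)/def2-SVP in the gas phase. For the two ends of the path, the step carries a -68.6 kcal/mol reaction energy between the minima at the two ends of the path, in electronic energy at B3LYP/def2-SVP//B3LYP-D3(BJ)/def2-SVP in the gas phase. What does the dispersion term do to the barrier? At B3LYP-D3(BJ)/def2-SVP, in electronic energy, the D3(BJ) dispersion term moves the barrier, counted from the complex of the two partners, by 0.2 kcal/mol: the two values count as about the same.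

Next stands M06-2X/6-311+G(d,p). The step now has an 11.4 kcal/mol barrier above the complex of the two partners, in electronic energy at M06-2X/6-311+G(d,p)//B3LYP-D3(BJ)/def2-SVP in the gas phase. Its two ends are linked by a -65.5 kcal/mol reaction energy between the minima at the two ends of the path, in electronic energy at M06-2X/6-311+G(d,p)//B3LYP-D3(BJ)/def2-SVP in the gas phase. Set against B3LYP-D3(BJ)/def2-SVP, M06-2X/6-311+G(d,p)//B3LYP-D3(BJ)/def2-SVP raises the barrier, counted from the complex of the two partners, by 1.7 kcal/mol; both barriers are in electronic energy in the gas phase.

Then take PBE0-D3(BJ)/def2-TZVP. The saddle point here stands at a 6.2 kcal/mol barrier above the complex of the two partners, in electronic energy at PBE0-D3(BJ)/def2-TZVP//B3LYP-D3(BJ)/def2-SVP in the gas phase. The ring closure comes with a -74.3 kcal/mol reaction energy between the minima at the two ends of the path, in electronic energy at PBE0-D3(BJ)/def2-TZVP//B3LYP-D3(BJ)/def2-SVP in the gas phase. Set against B3LYP-D3(BJ)/def2-SVP, PBE0-D3(BJ)/def2-TZVP//B3LYP-D3(BJ)/def2-SVP lowers the barrier, counted from the complex of the two partners, by 3.5 kcal/mol; both barriers are in electronic energy in the gas phase.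

Two levels remain, and they differ in basis set. Take one of them now. The step has an 11.5 kcal/mol barrier above the complex of the two partners, in electronic energy at ωB97X-D/6-311+G(d,p)//B3LYP-D3(BJ)/def2-SVP in the gas phase, and its ends are linked by a -70.5 kcal/mol reaction energy between the minima at the two ends of the path, in electronic energy at ωB97X-D/6-311+G(d,p)//B3LYP-D3(BJ)/def2-SVP in the gas phase. Set against B3LYP-D3(BJ)/def2-SVP, ωB97X-D/6-311+G(d,p)//B3LYP-D3(BJ)/def2-SVP raises the barrier, counted from the complex of the two partners, by 1.8 kcal/mol; both barriers are in electronic energy in the gas phase. On to the other basis set. Here the step has an 11.9 kcal/mol barrier above the complex of the two partners, in electronic energy at ωB97X-D/def2-TZVP//B3LYP-D3(BJ)/def2-SVP in the gas phase, and its ends are linked by a -69.7 kcal/mol reaction energy between the minima at the two ends of the path, in electronic energy at ωB97X-D/def2-TZVP//B3LYP-D3(BJ)/def2-SVP in the gas phase. Set against B3LYP-D3(BJ)/def2-SVP, ωB97X-D/def2-TZVP//B3LYP-D3(BJ)/def2-SVP raises the barrier, counted from the complex of the two partners, by 2.2 kcal/mol; both barriers are in electronic energy in the gas phase.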